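The forecaster could see the two structures, the bonds that change, the level, the medium and the question; it could see no energy, no length and no bond order from the calculation. The reaction as drawn is `c1cncc(-c2cnc[c:6]([N:3]=[N+:1]=[N-:4])[n:7]2)c1>>c1cncc(-c2cnc[c:6]3[n:3][n:1][n:4][n:7]23)c1`. The step drawn here, read from left to right, is an azide-tetrazole ring closure. On the left, C6 of a pyrazine ring carries an azide chain. N3 is bonded to C6, N1 stands in the middle of the chain and N4 at its end, with a formal positive charge on N1 and a formal negative charge on N4. N7 is the ring nitrogen bonded to C6, and on its other side stands the ring carbon that bears the pyridine ring. On the right, N4 is bonded to N7, and the atoms C6, N3, N1, N4 and N7 make up a five-membered ring, fused to the six-membered ring at C6 and N7. One bond is drawn as new, N7-N4, and none is drawn as broken. The formal charges are gone from the drawing of the product, and the pyridine ring is drawn alike on both sides.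

The forecaster pictured N4 bending toward N7 as the azide lost its linearity. It reasoned that the open azide would first have to take up the conformation with N4 pointing toward N7. The forecaster thought that the electron-poor ring would lower the nucleophilicity of N7, and it reasoned that this would raise the barrier. The forecaster mistook the pyridyl group for a remote one, though it stands on the carbon next to N7, and reasoned that it should withdraw a little further density and leave the picture unchanged. The forecaster judged the height from that deactivated ring, counted from the relaxed open azide in electronic energy in the gas phase. The new bond was expected to lie roughly midway between a non-bonded contact and a full single bond at the transition state. The forecaster argued that the azide bending and the charge reorganization would already be well advanced there, and it concluded that the transition state would be central.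

The calculation locates a transition state with a single imaginary frequency of 306i cm-1. The bond that closes the ring comes up for inspection there. The optimised structure has N7-N4 at 1.94 Å at the transition state. The forecast of 1.95 Å for N7-N4 turned out 0.01 Å too long, which counts as a hit. The ring of the product has N7-N4 at 1.35 Å at the product end of the path.

By bond order is meant the Wiberg bond order in the IAO basis, by charge the IAO charge, at B3LYP-D3(BJ)/def2-SVP. How far has the azide unit moved on its way to the ring? The bonds around the reacting atoms stand at N7-N4 with a bond order of 0.49 at the transition state, C6-N3 with a bond order of 1.21 and N1-N4 with a bond order of 2.05. N7-N4 has covered 40% of the way to its product bond order. The blind forecast that the transition state would be central holds: the transition state is central. Along the path the bonds change in one stage. The two atoms that meet carry a charge of -0.31 e on N7 at the reactant end of the path and a charge of -0.12 e on N4. The same two atoms then carry a charge of -0.17 e on N7 at the transition state and a charge of -0.08 e on N4.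

The energies come next. Unless something else is named, barriers are counted from the reactant at its lowest located minimum and given in electronic energy, in the gas phase, at PBE0-D3(BJ)/def2-TZVP//B3LYP-D3(BJ)/def2-SVP. Between the open and the closed form the calculation has a reaction energy of -1.7 kcal/mol between the reactant and the product, each at its lowest located minimum, in electronic energy at PBE0-D3(BJ)/def2-TZVP//B3LYP-D3(BJ)/def2-SVP in the gas phase. Four continuum treatments of the surrounding medium then test the climb to the transition state. Going from the gas phase to a conductor-like polarizable continuum model of toluene at B3LYP-D3(BJ)/def2-SVP, in electronic energy, moves the barrier, counted from the reactant at its lowest located minimum, by 0.4 kcal/mol: the two values count as about the same. With the second model of that solvent, going from the gas phase to the SMD (solvation model based on density) continuum model of toluene at B3LYP-D3(BJ)/def2-SVP, in electronic energy, lowers the barrier, counted from the reactant at its lowest located minimum, by 1.1 kcal/mol. The remaining two treatments use the other solvent. Going from the gas phase to a conductor-like polarizable continuum model of acetonitrile at B3LYP-D3(BJ)/def2-SVP, in electronic energy, moves the barrier, counted from the reactant at its lowest located minimum, by 0.9 kcal/mol: the two values count as about the same. Going from the gas phase to the SMD (solvation model based on density) continuum model of acetonitrile at B3LYP-D3(BJ)/def2-SVP, in electronic energy, lowers the barrier, counted from the reactant at its lowest located minimum, by 1.8 kcal/mol. The height of the barrier itself remains. The barrier in electronic energy above the reactant at its lowest located minimum in the gas phase, always with the saddle point and the minima on both sides as optimised at B3LYP-D3(BJ)/def2-SVP, comes to 21.6 kcal/mol at B3LYP-D3(BJ)/def2-SVP, 19.3 kcal/mol at B3LYP/6-31G(d), 22.9 kcal/mol at M06-2X/6-311+G(d,p), 21.8 kcal/mol at PBE0-D3(BJ)/def2-SVP and 20.3 kcal/mol at PBE0-D3(BJ)/def2-TZVP. The blind forecast of 24.0 kcal/mol for the barrier in electronic energy above the reactant at its lowest located minimum at PBE0-D3(BJ)/def2-TZVP//B3LYP-D3(BJ)/def2-SVP in the gas phase turned out 3.7 kcal/mol too high.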